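The case is a single rearrangement, `[H]/[N:5]=[C:8](/C)[C:1](C)(N)[CH:7]=O>>C/[C:8]([NH:5][CH:7]=O)=[C:1](/C)N`. In the reactant `[H]/[N:5]=[C:8](/C)[C:1](C)(N)[CH:7]=O` the quaternary carbon C1 carries four different neighbours: a methyl group, an amino group, the formyl carbon C7 and the imine carbon C8. C8 bears a methyl group of its own and is doubly bonded to N5, whose only other partner is a hydrogen. In the product `C/[C:1](N)=[C:8](/C)[NH:5][CH:7]=O` the formyl group sits on N5.

Read as a list of bonds, the change is compact. N5-C7 forms. C1-C7 breaks. C8-C1 rises to a double bond, and N5-C8 drops to a single bond. The reacting atoms N5, C8, C1 and C7 make up a ring of four atoms at the transition state.

From the structures alone, the forecaster pictured an attack of the lone pair on N5 at the formyl carbon C7. It reasoned that the nitrogen is a good nucleophile and the aldehyde carbon a good electrophile, so that the new bond should begin to form while the old one had not yet stretched. The cleavage was expected to come afterwards, as a distinct second phase of the path. The forecaster thought that the amino group on C1 would help the departure of the formyl group. It also judged the four-membered arrangement to be geometrically demanding, and it expected the barrier to reflect that. The transition state should, in the forecaster's view, lie midway along the bond changes.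

Two conventions are needed to follow the computed path. For the energies, the level is B3LYP-D3(BJ)/def2-SVP in the gas phase and the energies are given in electronic energy, unless something else is named; a barrier is counted from the minimum at the reactant end of the path. For the electronic descriptors, charges are IAO charges and bond orders are Wiberg bond orders in the IAO basis.

The place to begin is the reactant end of the path, with attention to the distance between N5 and the formyl carbon and to the bond that still ties that carbon to C1: 1% into the stretch of the path in which the bonds change, the electronic energy at B3LYP-D3(BJ)/def2-SVP in the gas phase stands at 16.1 kcal/mol above the minimum at the reactant end of the path; N5-C7 is 2.72 Å long (bond order 0.04), C1-C7 is 1.64 Å long (0.84).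

The next thing to look at is the top of the profile, where the same two contacts can be read again. There, 50% into that stretch the energy stands at 48.8 kcal/mol; N5-C7 is 2.05 Å long (bond order 0.35), C1-C7 is 2.27 Å long (0.18). As to location, the transition state lies at 48% of the stretch of the path in which the bonds change. The blind forecast that the transition state would be central holds: judged by how far the bond changes have come, the transition state is central.

Which of the two sigma bonds carries the change at that point? In the calculation, at the transition state, C1-C7 is further along than N5-C7. The midpoints of the two changes can be given separately: C1-C7 reaches half of its change at 29% of the stretch of the path in which the bonds change, whereas N5-C7 reaches half of its change at 63% of that stretch. On the sequence, the blind forecast that N5-C7 would change before C1-C7 along the path does not hold: along the path C1-C7 changes before N5-C7. Concerning the form of the profile, the forecast that the path would run in two stages does not hold: the path runs in one stage.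

There remains the height of the climb. The path's own level yields a barrier in electronic energy above the minimum at the reactant end of the path at B3LYP-D3(BJ)/def2-SVP in the gas phase that comes to 48.8 kcal/mol. A single-point refinement on the same geometries returns a barrier in electronic energy above the minimum at the reactant end of the path at ωB97M-V/def2-TZVP//B3LYP-D3(BJ)/def2-SVP in the gas phase that comes to 54.5 kcal/mol. For the height, the blind forecast of 36.0 kcal/mol for the barrier in electronic energy above the minimum at the reactant end of the path at B3LYP-D3(BJ)/def2-SVP in the gas phase was 12.8 kcal/mol too low.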